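The reaction as drawn is `n1(cc(CN(C)C[C:2]#[CH:9])nn1)CC.COc1ccc([N:5]=[N+:8]=[N-:1])cc1>>[n:5]1(-c2ccc(cc2)OC)[n:8][n:1][cH:9][c:2]1CN(Cc1cn(nn1)CC)C`. The substrate ends in a terminal alkyne: C9 carries the hydrogen, and C2 carries a methylene group bound to a tertiary amine nitrogen. That nitrogen also bears a methyl group and a second methylene group, which links it to a triazole ring with an ethyl group on nitrogen. In the anisyl azide, N5 is bonded to the anisyl ring, N8 is the central nitrogen with a formal positive charge, and N1 is the terminal nitrogen with a formal negative charge. A methoxy group stands para to N5 on that ring. The new bonds are C9-N1 and C2-N5. The product holds a second five-membered triazole ring, with the anisyl ring and the methylene group on neighbouring ring atoms.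

As drawn, the step is a cycloaddition of an azide to a terminal alkyne that gives the 1,5-triazole.

The forecaster was shown the drawings, the changing bonds, the method and the questions, but no number. The forecaster judged the alkyne to be unactivated, with a methylene group bearing an amine as its only substituent. The forecaster thought the methoxy group made the aryl azide slightly electron-rich. Neither partner should gain much from polar assistance, and the forecaster expected the cost to come mainly from bending the alkyne and the azide. In the gas phase the flexible substrate should attract the azide and its aryl ring, and the forecaster reasoned that part of this attraction would be lost at the tightly organised transition state. That loss was expected to raise the barrier. For the two new bonds, the forecaster reasoned that C9 was unhindered and met the open terminal nitrogen N1, so C9-N1 should be the shorter one. The forecaster thought C2-N5 would be the longer one because it joined the substituted alkyne carbon to the aryl-bearing nitrogen.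

Energies and coordinates were obtained with OrbMol v2, a neural network potential. The potential mimics ωB97M-V with def2-TZVPD. Energies and geometries both carry a correction from a small network taught on similar steps at the potential's target DFT level. The measure is gas-phase electronic energy, from the complex of both partners. The overall step has an energy change of -65.6 kcal/mol between the minima at either end. For the transition state the calculation gives a 26.1 kcal/mol barrier. The blind forecast of 23.0 kcal/mol for the barrier lay 3.1 kcal/mol too low. The barrier counts from a single arrangement and conformer of the partners, and a lower one is not ruled out.

Next comes the structure of the saddle point. The charges and the Wiberg bond orders are those of GFN2-xTB. Among the bonds of the two partners, the saddle point has a bond order of 2.58 for C9-C2 at the transition state, a bond order of 1.45 for N5-N8 and a bond order of 2.04 for N8-N1. The new bonds appear with a bond order of 0.30 for C9-N1 and a bond order of 0.21 for C2-N5. The optimised geometry shows C9-N1 at 2.08 Å in the transition structure, set beside C9-N1 at 1.36 Å at the end of the path. The blind guess of 2.00 Å for C9-N1 at the transition state came out 0.08 Å too short. The same geometry has C2-N5 at 2.21 Å at the transition state, set beside a C2-N5 separation of 1.36 Å at the end of the path. The blind forecast of 2.22 Å for C2-N5 in the transition state ended up 0.01 Å too long.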